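Student: Here is a step I want to read from its structures: `[H]/N=C\[CH:7]([O:6][CH2:9]C)[NH:4]C>>[H]/N=C\[CH:7]=[O:6].C[NH:4][CH2:9]C`. Which bonds are made and broken, and how high is its barrier?

Tutor: C9-N4 forms, C9-O6 and N4-C7 break, and C7-O6 rises to a double bond. In this step a carbon-nitrogen bond forms, a carbon-nitrogen bond breaks, a carbon-oxygen bond breaks and a carbon-oxygen single bond becomes a double bond; the steps of its class, steps that start from one molecule, taken from two public data sets and computed anew, all share this pattern of bonds between the same elements. For the class it counts which bonds change and which of them share an atom, nothing else in the molecule; no member has more than 10 non-hydrogen atoms.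

Look at the reactant, `[H]/N=C\[CH:7]([NH:4]C)[O:6][CH2:9]C`, and begin at C7. This saturated carbon bears four groups: one hydrogen, the nitrogen N4, the oxygen O6, and the carbon of an imine whose nitrogen carries a hydrogen. N4 is the nitrogen of a methylamino group, with a methyl group and a hydrogen on it. O6 links C7 to C9, and C9 is the methylene end of an ethyl group, bearing two hydrogens and a methyl group. The step hands C9 from O6 to N4, and one molecule gives two. At the saddle point the reacting atoms C7, O6, C9 and N4 form a ring of four atoms. One product is `[H]/N=C\[CH:7]=[O:6]`, where C7 is now an aldehyde carbon, double-bonded to O6 and joined to the imine carbon. The other is `C[CH2:9][NH:4]C`, an amine whose N4 now bears the ethyl group beside its methyl group and its hydrogen.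

Electronic energies in the gas phase, barriers from the minimum at the reactant end of the path; both levels on geometries from B3LYP-D3(BJ)/def2-SVP. This step's barrier is 69.8 kcal/mol at B3LYP-D3(BJ)/def2-SVP and 72.6 kcal/mol at ωB97M-V/def2-TZVP: it moves by +2.8 kcal/mol. The class's own record, 128 steps computed alike: a median move of +1.0 kcal/mol, eight of ten from -1.4 kcal/mol to +4.9 kcal/mol: this step lies inside that span. Here the allowance outweighs the class's median move, +1.0 kcal/mol; for a next step of this class computed alike, add the class's median to its barrier at B3LYP-D3(BJ)/def2-SVP and allow 3.9 kcal/mol either way for the barrier at ωB97M-V/def2-TZVP: in the class itself that held for eight of ten or more of the steps. With nothing added this step's barriers at B3LYP-D3(BJ)/def2-SVP and at ωB97M-V/def2-TZVP lie 2.8 kcal/mol apart; the class's median added gives a sum of 70.8 kcal/mol, 1.8 kcal/mol away: within the allowance. The 128 steps counted include this step.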